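Which groups stand on the reacting atoms? In the alkyne `[CH:8]#[C:7]CC`, the inner carbon C7 carries an ethyl group and the terminal carbon C8 carries a hydrogen. In boron trichloride, `Cl[B:1](Cl)[Cl:5]`, B1 carries three chlorines, Cl5 among them.

The reaction is drawn as `CC[C:7]#[CH:8].Cl[B:1](Cl)[Cl:5]>>CC/[C:7](=[CH:8]/[Cl:5])[B:1](Cl)Cl`.

As drawn, from left to right, this step is a haloboration of an alkyne, boron and the halogen adding to one side over four centres.

Which bonds change? C7-B1 forms and C8-Cl5 forms. B1-Cl5 breaks, and Cl5 passes from B1 to C8. C7-C8, a triple bond in the alkyne, is a double bond in the product.

What stands on that double bond in the product? C7 bears the ethyl group and B1, which has two chlorines; C8 bears its hydrogen and Cl5. The ethyl group and Cl5 lie on opposite sides of the double bond.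

One level serves throughout, B3LYP-D3(BJ)/def2-SVP, and the energies are electronic; no structure was relaxed in a solvent model: each such model acts on the gas-phase geometries as they are; a barrier is counted from the separated molecules.

For this step a barrier of 13.5 kcal/mol in the gas phase stands beside one of 11.7 kcal/mol in a conductor-like polarizable continuum model of toluene, and the shift is -1.8 kcal/mol.

Among the steps counted for the class, 87 in all, a median shift of -1.9 kcal/mol is found, and a span of -3.0 kcal/mol to -0.9 kcal/mol for eight of ten; this step, itself counted, lies within that span.

For a further step that belongs to this class, the estimate of the barrier in the conductor-like model of toluene is the value in the gas phase less 1.9 kcal/mol, the margin being 1.1 kcal/mol, the span's greatest distance from the median; the margin speaks of the shift alone and leaves open whether the continuum model is right; the margin of this class is larger than half of its median shift (1.1 kcal/mol against 1.9 kcal/mol): in eight of ten counted steps the barrier shifts the same way, by -3.0 kcal/mol at one end and -0.9 kcal/mol at the other, so the class gives the direction and not the size.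

This step's barrier by the rule is 13.5 kcal/mol less 1.9 kcal/mol, which is 11.6 kcal/mol, while the conductor-like model of toluene gives 11.7 kcal/mol, and that leaves 0.1 kcal/mol, inside the margin; with nothing taken off the gap would be 1.8 kcal/mol.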